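`[H]/[N:7]=[CH:5]\N.C[CH2:6][CH:3](C)[NH2:2]`

Six atoms, C5, C6, C3, N2, H2 and N7, make up the ring in which the bonds change at the saddle point of this step, drawn as `[H]/[N:7]=[CH:5]\N.C[CH2:6][CH:3](C)[NH2:2]>>[H]/[N:2]=[CH:3]\C.C[CH2:6][CH:5](N)[NH2:7]`. The steps of one class all share one pattern of changing bonds between the same elements; in this step a carbon-carbon bond forms, a hydrogen-nitrogen bond forms, a carbon-carbon bond breaks, a hydrogen-nitrogen bond breaks, a carbon-nitrogen single bond becomes a double bond and a carbon-nitrogen double bond becomes a single bond; the members are steps that start from two molecules, taken from a public data set and computed anew. In the steps of one class the same bonds change and the same ones share an atom; the members have at most 10 non-hydrogen atoms.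

One partner is formamidine. Its carbon C5 carries one hydrogen and an amino group and is double-bonded to N7, and N7 carries one hydrogen. The other partner is sec-butylamine. Its carbon C3 carries one hydrogen, a methyl group and the amino nitrogen N2, and H2 is one of the two hydrogens on N2. C3 is also bonded to C6, a methylene carbon that carries a methyl group of its own.

Four bonds are made or broken. The C6-C3 bond breaks and the C5-C6 bond forms, which hands the ethyl group, attached through C6, from C3 to C5. The H2-N2 bond breaks and the N7-H2 bond forms. In the same step C3-N2 rises to a double bond and C5-N7 drops to a single bond.

One product is an imine, in which C3 bears a methyl group and a hydrogen and is double-bonded to N2. The other is a diamine, in which C5 bears the ethyl group, a hydrogen and two amino groups, and the former H2 is now on N7.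

In this class two molecules meet at the saddle point; its barriers here are measured from the separated molecules, at B3LYP-D3(BJ)/def2-SVP, on that level's own geometries and harmonic frequencies, each gas ideal at 1 atm, 298.15 K. A Gibbs free energy of activation adds to the electronic barrier the changes in zero-point energy, thermal enthalpy and, times minus the temperature, entropy. In free energy the barrier of this step reads 73.1 kcal/mol, in electronic energy 63.6 kcal/mol: they differ by the correction, +9.5 kcal/mol. Taken alone the entropy term amounts to +12.3 kcal/mol; joining two freely moving molecules into one unit at the saddle point trades translation and rotation for vibration. The class is counted over 91 steps: their median correction is +10.5 kcal/mol, and four in five of them fall between +8.4 kcal/mol and +11.7 kcal/mol; the step told here lies inside that range. The rule to carry over: electronic barrier plus 10.5 kcal/mol gives the barrier in free energy, within 2.1 kcal/mol for at least four in five counted steps. 63.6 kcal/mol plus 10.5 kcal/mol makes 74.1 kcal/mol; computed: 73.1 kcal/mol; the gap, 1.0 kcal/mol, lies inside the margin. B3LYP-D3(BJ)/def2-SVP puts this step's electronic barrier too low: on the same geometries ωB97M-V/def2-TZVP gives 75.4 kcal/mol.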